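How does this bicyclic compound lose carbon dioxide, and how high is the climb on the way?

Let us begin with the drawing, which is `CO[C:6]1=[C:8](C)[C@@:3]2(C)[CH:7]=[CH:5][C@@H:10]1[O:1][C:4]2=O>>CO[c:6]1[cH:10][cH:5][cH:7][c:3](C)[c:8]1C.O=[C:4]=[O:1]`. C3 carries a methyl group and is joined to C4, the carbonyl carbon of the bridge. C4 is also bonded to the ring oxygen O1, and O1 is bonded to C10. C10 carries one hydrogen and stands next to C6, which bears the methoxy group. C6 is double-bonded to C8, which carries a methyl group, and C8 is joined to C3. C7 and C5 are joined by a double bond and link C3 with C10. Two bonds break: C3-C4 and C10-O1. C4 and O1 leave as part of carbon dioxide, and the remaining ring becomes a benzene ring bearing the methoxy group and two methyl groups.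

As drawn, from left to right, this step is a retro-Diels-Alder loss of carbon dioxide from the bicyclic adduct of a 2-pyrone and an alkyne.

From these structures, the forecaster expected no intermediate. It reasoned that cleaving one bond alone would leave a zwitterion or diradical that would gain nothing until the second bond also went. It expected one stage for the whole passage. The forecaster expected C10-O1 to run further along, since positive character at C10 would be supported by the methoxy-bearing carbon (probably a mistake, as that charge would spread to C7 and C8, not to C6 or its methoxy group) and the oxygen end would be stabilised by the carbonyl. On that view, it reasoned that C3-C4 would lag, since breaking it would leave a centre with less support. The forecaster judged that the transition state would be central, since the strong drive toward a benzene ring should be set against the stretching that both bonds would need. The forecaster reasoned that the methoxy group should ease the climb.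

Now for the calculation. The level is B3LYP-D3(BJ)/def2-SVP in the gas phase and the energies are given in electronic energy, unless something else is named; a barrier is counted from the minimum at the reactant end of the path. Bond orders are Wiberg bond orders in the IAO basis.

Where does the transition state lie? The transition state comes at 32% of the stretch of the path in which the bonds change. Take C3-C4 and C10-O1 at this point: 32% into the stretch of the path in which the bonds change, the electronic energy at B3LYP-D3(BJ)/def2-SVP in the gas phase stands at 14.0 kcal/mol above the minimum at the reactant end of the path; C3-C4 is 1.74 Å long (bond order 0.66), C10-O1 is 1.90 Å long (0.46). As to its position, the blind forecast that the transition state would be central does not hold: the two breaking bonds have made 37% of their change in bond order at the transition state, on average: by that measure (under 40% early, over 60% late) it is early; where it lies on the way, in per cent of the stretch, is another measure.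

How high is the climb? The calculation gives a barrier of 19.0 kcal/mol in electronic energy above the minimum at the reactant end of the path at ωB97M-V/def2-TZVP//B3LYP-D3(BJ)/def2-SVP in the gas phase. Next comes a barrier of 14.0 kcal/mol in electronic energy above the minimum at the reactant end of the path at B3LYP-D3(BJ)/def2-SVP in the gas phase. The blind forecast of 26.0 kcal/mol for the barrier in electronic energy above the minimum at the reactant end of the path at B3LYP-D3(BJ)/def2-SVP in the gas phase came out 12.0 kcal/mol too high.

Do C3-C4 and C10-O1 change together or one after the other? The blind forecast that C10-O1 would change before C3-C4 along the path holds: along the path C3-C4 lags behind C10-O1. C10-O1 reaches half of its change at 34% of the stretch of the path in which the bonds change, and C3-C4 reaches half of its change at 50% of that stretch. The blind forecast that the path would run in one stage holds: the path runs in one stage.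

Then C3-C4 and C10-O1 can be read again: 98% into the stretch of the path in which the bonds change, the electronic energy at B3LYP-D3(BJ)/def2-SVP in the gas phase stands at 28.4 kcal/mol below the minimum at the reactant end of the path; C3-C4 is 2.38 Å long (bond order 0.08), C10-O1 is 2.39 Å long (0.02). At 98% of that stretch the path is not yet at its end: the energy there lies 26.9 kcal/mol above the minimum at the product end of the path. The calculation closes with a reaction energy in electronic energy between the minima at the two ends of the path at B3LYP-D3(BJ)/def2-SVP in the gas phase that comes to -55.3 kcal/mol.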